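Look at the reaction `[CH:4]#[N+:7][CH2-:2].COC[N:3]=[CH2:6]>>COC[N:3]1[CH2:2][N:7]=[CH:4][CH2:6]1` and name what has to be made: the new bonds are C4-C6 and C2-N3. And what has to be broken? As drawn, nothing breaks outright. C6-N3 drops to a single bond. N7-C2 is drawn as a single bond on both sides of the arrow. As drawn, from left to right, this step is a 1,3-dipolar cycloaddition of a nitrile ylide to an imine.

Now take the partners one at a time. The nitrile ylide `[CH:4]#[N+:7][CH2-:2]` is a chain of three heavy atoms: C4, N7 and C2. What does each of them carry? C4 bears one hydrogen and is joined to N7 by a triple bond. N7, the middle atom, bears no hydrogen and carries the formal plus charge. C2 is a methylene end with two hydrogens, and it carries the formal minus charge. Hydrogens are the sole substituents on this chain.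

Turn to the imine `COC[N:3]=[CH2:6]`. Its double bond joins C6 to N3. C6 is a methylene end as well, with two hydrogens and no other group. N3 bears the methoxymethyl group: a methylene carbon, then an oxygen, then a methyl group. You will find no label on that group, and none of its bonds stands among those that change. Of the four atoms that gain a new bond, N3 is therefore the one with a group other than hydrogen on it.

Which end meets which? C4 of the ylide meets C6 of the imine, a carbon joining a carbon. C2 of the ylide meets N3 of the imine, a carbon joining a nitrogen. So a ring closes, and you can walk round it in the product `COC[N:3]1[CH2:2][N:7]=[CH:4][CH2:6]1`: N3, C2, N7, C4, C6, and back to N3. Count the ring atoms of this product and you reach five.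

What does each atom look like now? C2 is a ring methylene group between N3 and N7. C6 is a ring methylene group between N3 and C4. C4 still bears its hydrogen and is joined to N7 by a double bond. N3 has three single bonds, two within the ring and one to the methoxymethyl group, and the product as drawn is neutral.

At B3LYP-D3(BJ)/def2-SVP in the gas phase: electronic energies, counted from the complex of the two partners; a bond's progress is the share made of its change in Wiberg bond order between the path's two ends. The step has a barrier of 6.5 kcal/mol and a reaction energy of -57.9 kcal/mol. The saddle point has C4-C6 at 2.28 Å (bond order 0.32) and C2-N3 at 2.37 Å (bond order 0.23). At the saddle point the two forming bonds have come 26% of their way on the mean; its class, 31 steps computed alike, has a median of 26%, with eight of ten from 25% to 27%: this step lies at that median. Cut in two at their median reaction energy, -57.1 kcal/mol, these steps stand so: the more downhill half has its saddle points at a median of 26%, the other half at 27%: within a point of each other: in this class the two halves do not part; this step is of the more downhill half. Three classes computed alike, in the order of their median reaction energies, each with that median and with the median of how far the bonds have come at its saddle points: this step's own class, 31 steps: -57.1 kcal/mol, 26%; 136 steps of the kind a [4+2] cycloaddition of an alpha-oxoketene with a carbonyl compound to a 1,3-dioxin-4-one: -22.6 kcal/mol, 24%; 146 steps of the kind a 1,3-silyl shift of an allylsilane: +4.1 kcal/mol, 51%. A next step of this step's class has one point to allow for around the class's median: eight of ten or more of its steps keep within that.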